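Study notes on one step: `O=[CH:3]OC[C:2]#[N:6]>>O=[C:3]1OC[C-:2]=[NH+:6]1`.

The forecaster thought of a hydrogen shift coupled to ring closure on seeing these structures. It pictured H3 leaving C3 and landing on N6, with C3 bonding to N6 to close the ring.

Reading the drawing for myself: C3 is the formyl carbon, and it carries H3 and the ester oxygen. That oxygen is joined to a methylene carbon, and the methylene carbon is joined to C2, the carbon of the cyano group. N6 is the nitrogen of that group. The drawn product holds a five-membered ring. In that ring N6 bears the former H3 and the positive charge, and C2 bears the negative charge. Two bonds form, C3-N6 and N6-H3, and C3-H3 breaks. C2-N6 is drawn as a triple bond on the left and as a double bond on the right.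

The forecaster judged that the substituents would offer no help. It reasoned that the formyl hydrogen had no useful acidity. It thought the cyano nitrogen a poor acceptor for that hydrogen. It argued that C3, H3 and N6 would all have to come close at once. The forecaster expected the product to lie far above the reactant. It inferred that the transition state would sit late on the path. It concluded that the hydrogen would already be closer to nitrogen than to carbon. The forecaster expected C3-H3 to be stretched past a normal bond, and it expected N6-H3 to be short already. The forecaster reasoned that the barrier would have to absorb two costs. One would be breaking a strong carbon-hydrogen bond with no good acceptor at hand. The other would be assembling the charged ring. The forecaster guessed a figure for that barrier too, and it guessed a figure for each of the two distances to H3.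

Now the calculation, and the geometry of the saddle point comes up for inspection. The optimised structure has a single imaginary frequency of 1109i cm-1. What moves in that mode? Of the stretching of the three forming and breaking bonds in the imaginary mode, C3-H3 makes up 96%, and of the stretching of the three forming and breaking bonds in the imaginary mode, C3-N6 makes up 3%. The path runs in one stage.

Take the bond that breaks. The path sets out from a C3-H3 distance of 1.12 Å at the reactant end of the path and reaches a C3-H3 distance of 1.96 Å at the transition state. The forecast of 1.40 Å for C3-H3 was 0.56 Å too short.

The other bond to H3 has an N6-H3 distance of 1.02 Å at the product end of the path as its reference, and the path passes through an N6-H3 distance of 1.02 Å at the transition state. The forecast of 1.30 Å for N6-H3 was 0.28 Å too long.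

Then the ring contact: the path goes through a C3-N6 distance of 2.22 Å on its way to a C3-N6 distance of 1.45 Å at the product end of the path.

Now the energies. For these notes, the level is ωB97M-V/def2-TZVP//B3LYP-D3(BJ)/def2-SVP in the gas phase and the energies are given in electronic energy, unless something else is named; a barrier is counted from the minimum at the reactant end of the path. For the step as a whole, the calculation has a reaction energy of 10.6 kcal/mol in electronic energy between the minima at the two ends of the path at ωB97M-V/def2-TZVP//B3LYP-D3(BJ)/def2-SVP in the gas phase. The climb to the saddle point comes out as a barrier of 81.6 kcal/mol in electronic energy above the minimum at the reactant end of the path at ωB97M-V/def2-TZVP//B3LYP-D3(BJ)/def2-SVP in the gas phase. The blind forecast of 68.0 kcal/mol for the barrier in electronic energy above the minimum at the reactant end of the path at ωB97M-V/def2-TZVP//B3LYP-D3(BJ)/def2-SVP in the gas phase was 13.6 kcal/mol too low.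

What about the electrons on the moving atoms? A note on terms: charges are IAO charges and bond orders are Wiberg bond orders in the IAO basis, at B3LYP-D3(BJ)/def2-SVP. The hydrogen goes from a charge of 0.09 e on H3 at the reactant end of the path to a charge of 0.33 e on H3 at the transition state. The nitrogen goes from a charge of -0.19 e on N6 at the reactant end of the path to a charge of -0.27 e on N6 at the transition state. The formyl carbon goes from a charge of 0.41 e on C3 at the reactant end of the path to a charge of 0.30 e on C3 at the transition state.

How far have the bonds come at the saddle point? The two bonds to H3 show a bond order of 0.06 for C3-H3 and a bond order of 0.80 for N6-H3. The ring contact shows a bond order of 0.35 for C3-N6, and the cyano bond shows a bond order of 2.16 for C2-N6. C3-H3 has covered 93% of the way to its product bond order, and N6-H3 has covered 91% of the way to its product bond order. C3-N6 has covered 37% of the way to its product bond order. Along the path C3-H3 changes before C3-N6. The three forming and breaking bonds have made 74% of their change in bond order on average at the transition state, and the calculation has a synchronicity of 0.75 at the transition state. On where the saddle point sits along the path, the blind forecast that the transition state would be late holds: the saddle point is late.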